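Notes to self on this step. Start at the reactant end of the path, with the anion `CC[C@@:5](COC(C)=O)([C:2](=[O:6])[O-:3])[N+:4](=O)[O-]`. C5 is a stereocentre holding four different groups: an ethyl group, a methylene that carries an acetate ester, the carboxylate carbon C2 and the nitro nitrogen N4. C5 bears no hydrogen. On C2 sit O3, drawn single with the negative charge, and O6, drawn double. N4 carries a formal positive charge, with one oxygen drawn double and one drawn single with a negative charge.

The whole drawing, labels on: `CC[C@@:5](COC(C)=O)([C:2](=[O:6])[O-:3])[N+:4](=O)[O-]>>CC[C:5](COC(C)=O)=[N+:4]([O-])[O-].[C:2](=[O:6])=[O:3]`. As drawn, from left to right, this step is a loss of carbon dioxide from a nitroacetate anion.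

Reading the right-hand side: C2 leaves with both its oxygens as `[O:6]=[C:2]=[O:3]`, and what stays behind is `CC[C:5](COC(C)=O)=[N+:4]([O-])[O-]`. There C5 has three neighbours and carries no stereo mark, and N4 holds two oxygens, each drawn with a negative charge. The ethyl group and the acetate ester are drawn alike on both sides. One bond breaks: C2-C5. As drawn, C5-N4 rises to a double bond, and O3-C2 rises to a double bond as well, while the double bond from N4 to oxygen drops to a single bond. C2-O6 is drawn double on both sides. Counting formal charges gives one net negative charge on each side of the arrow, and carbon dioxide carries none. The atoms to keep in view are C2, C5, N4, O3 and O6.

Conventions for the numbers. Here the level is B3LYP-D3(BJ)/ma-def2-SVP (with p functions on hydrogen) in a conductor-like polarizable continuum model of water, energies are told in electronic energy and a barrier is measured from the minimum at the reactant end of the path, save where something else is named; the geometries were optimised in that medium too. By bond order is meant the Wiberg bond order in the IAO basis. The path has a single stage.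

The bond to watch is C2-C5. The point at 23% of the stretch of the path in which the bonds change has an electronic energy at B3LYP-D3(BJ)/ma-def2-SVP (with p functions on hydrogen) in a conductor-like polarizable continuum model of water of 5.1 kcal/mol above the minimum at the reactant end of the path, with 1.75 Å for C2-C5 (bond order 0.72). By what point has C2-C5 made half of its change? C2-C5 has made half of its change by 53% of the stretch of the path in which the bonds change. Where does the transition state lie? 69% of that stretch lies before the transition state. How high does it stand? The calculation gives the step a 12.1 kcal/mol barrier in electronic energy above the minimum at the reactant end of the path at B3LYP-D3(BJ)/ma-def2-SVP (with p functions on hydrogen) in a conductor-like polarizable continuum model of water. Beside it stands a 16.4 kcal/mol barrier in electronic energy above the minimum at the reactant end of the path at ωB97M-V/def2-TZVP//B3LYP-D3(BJ)/ma-def2-SVP (with p functions on hydrogen) in a conductor-like polarizable continuum model of water. How far has C2-C5 come at the transition state? Early or late is judged here by the bond order: the breaking bond has come 72% of its way at the transition state (early under 40%, late over 60%), which makes it late; the place on the way, in per cent of the stretch, is a second measure.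

Now C2-C5 once more. The point at 100% of the stretch of the path in which the bonds change has an electronic energy at B3LYP-D3(BJ)/ma-def2-SVP (with p functions on hydrogen) in a conductor-like polarizable continuum model of water of 9.7 kcal/mol above the minimum at the reactant end of the path, with 2.62 Å for C2-C5 (bond order 0.05). The path goes on beyond the point at 100% of that stretch: the energy there is still 2.8 kcal/mol above the minimum at the product end of the path. The step has a reaction energy that comes to 6.9 kcal/mol in electronic energy between the minima at the two ends of the path at B3LYP-D3(BJ)/ma-def2-SVP (with p functions on hydrogen) in a conductor-like polarizable continuum model of water.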